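Six atoms make up the ring in which the bonds change at the saddle point of this step: `CC1(C)[CH:2]=[CH:6][CH:3]=[CH:1]1.c1ccc([CH:5]=[S:9])cc1>>CC1(C)[C@H:2]2[CH:6]=[CH:3][C@@H:1]1[S:9][C@@H:5]2c1ccccc1`. The step drawn here, read from left to right, is a hetero-Diels-Alder reaction of a diene with a thiocarbonyl compound. Going round that ring by the labels gives C1, C3, C6, C2, C5 and S9. The diene brings C1, C3, C6 and C2, and the carbon with the two methyl groups links C1 to C2 to close its five-membered ring. The thiocarbonyl partner brings S9 and C5, and C5 carries the phenyl group. C2-C5 is one new bond and C1-S9 is the other, so the sulfur and C5 become a bridge across the old five-membered ring. C6-C3 rises to a double bond, while C2-C6 and C3-C1 each drop to a single bond. C5-S9 drops to a single bond as well. The saddle point is the endo one, with phenyl as the reference group.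

The drawing tells me which bonds change and leaves me with two questions for the calculation. How high is the climb to that saddle point? How far does that number differ from level to level? The saddle point and the minima on both sides were optimised at B3LYP-D3(BJ)/def2-SVP, and every other level here is a single point on those structures. For the energies, unless something else is named, barriers are counted from the separated molecules and given in electronic energy, in the gas phase, at B3LYP-D3(BJ)/def2-SVP.

What does a change of level do to the barrier? From B3LYP-D3(BJ)/def2-SVP to M06-2X/def2-TZVP//B3LYP-D3(BJ)/def2-SVP the barrier, counted from the separated molecules, rises by 5.0 kcal/mol; both barriers are in electronic energy in the gas phase. The other single-point level is the next to ask about. From B3LYP-D3(BJ)/def2-SVP to ωB97X-D/def2-SVP//B3LYP-D3(BJ)/def2-SVP the barrier, counted from the separated molecules, rises by 4.9 kcal/mol; both barriers are in electronic energy in the gas phase.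

Now for the heights themselves: one set of structures, the saddle point and the minima on both sides as optimised at B3LYP-D3(BJ)/def2-SVP, gives a barrier in electronic energy above the separated molecules in the gas phase of 1.9 kcal/mol at B3LYP-D3(BJ)/def2-SVP, 6.9 kcal/mol at M06-2X/def2-TZVP and 6.8 kcal/mol at ωB97X-D/def2-SVP.

What about the two ends of the step? For the whole change from reactants to product, the calculation has a reaction energy of -25.5 kcal/mol in electronic energy between the separate, relaxed molecules of the two sides at B3LYP-D3(BJ)/def2-SVP in the gas phase. Next stands a reaction energy of -25.7 kcal/mol in electronic energy between the separate, relaxed molecules of the two sides at M06-2X/def2-TZVP//B3LYP-D3(BJ)/def2-SVP in the gas phase. Then comes a reaction energy of -30.5 kcal/mol in electronic energy between the separate, relaxed molecules of the two sides at ωB97X-D/def2-SVP//B3LYP-D3(BJ)/def2-SVP in the gas phase.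

A barrier can also be counted from the point where the two partners have already met. For that starting point the structures give a barrier of 8.7 kcal/mol in electronic energy above the complex of the two partners at B3LYP-D3(BJ)/def2-SVP in the gas phase. Counted from the complex of the two partners the barrier in electronic energy at B3LYP-D3(BJ)/def2-SVP in the gas phase is 6.8 kcal/mol higher than counted from the separated molecules. The depth of the complex is no sharp number here: in a double-zeta basis close partners borrow each other's basis functions, and that lowers both the complex and the transition state by a few kcal/mol against the separated molecules.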